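`CC(C)[C:9]1=[CH:6][C:3](=O)[C@@H:1]1F`

Student: How high is the barrier for opening this four-membered ring, and how much does that number depend on the level of theory?

Tutor: Start with the bonds C3-C1, C3-C6, C9-C1 and C6-C9 in the reaction as drawn: `CC(C)[C:9]1=[CH:6][C:3](=O)[C@@H:1]1F>>CC(C)/[C:9]([CH:6]=[C:3]=O)=[CH:1]/F`. C3-C1 breaks, and the four-membered ring of C1, C3, C6 and C9 opens with it. C3-C6 rises to a double bond, C9-C1 rises to a double bond, and C6-C9 drops to a single bond. The four carbons stay linked in one chain, running from C3 to C6 to C9 to C1. Now read along that chain in the product: C3 keeps its oxygen, C6 keeps its hydrogen, C9 keeps the isopropyl group, and C1, at the other end, keeps its hydrogen and the fluorine.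

As drawn, from left to right, this step is an electrocyclic ring opening of a cyclobutenone to a vinylketene.

To put a height on this step, we need the saddle point between the two minima. The saddle point and the minima on both sides were optimised at B3LYP-D3(BJ)/def2-SVP in the gas phase. Every other level in this answer is a single point on those geometries: the atoms stay where they are, and only the way of computing the energy changes.

That leaves three open questions. How high is the barrier at the geometry's own level? What does going to each of the three other levels do to that number? And what is the reaction energy at each level?

First, the convention for what comes next: unless something else is named, an energy here is an electronic energy at B3LYP-D3(BJ)/def2-SVP in the gas phase, and a barrier is counted from the reactant at its lowest located minimum.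

Let us take the shifts before the barriers themselves. To begin, at B3LYP-D3(BJ)/def2-SVP, in electronic energy, the D3(BJ) dispersion term moves the barrier, counted from the reactant at its lowest located minimum, by 0.5 kcal/mol, which counts as about the same. Next, going from B3LYP-D3(BJ)/def2-SVP to B3LYP/6-31G(d)//B3LYP-D3(BJ)/def2-SVP, in electronic energy in the gas phase, raises the barrier, counted from the reactant at its lowest located minimum, by 1.1 kcal/mol. Last, going from B3LYP-D3(BJ)/def2-SVP to ωB97X-D/def2-TZVP//B3LYP-D3(BJ)/def2-SVP, in electronic energy in the gas phase, raises the barrier, counted from the reactant at its lowest located minimum, by 3.4 kcal/mol.

Now for the barriers, level by level, in that same order. The calculation gives a barrier of 35.7 kcal/mol in electronic energy above the reactant at its lowest located minimum at B3LYP-D3(BJ)/def2-SVP in the gas phase. The first single point comes to a barrier of 36.2 kcal/mol in electronic energy above the reactant at its lowest located minimum at B3LYP/def2-SVP//B3LYP-D3(BJ)/def2-SVP in the gas phase. Next in the order stands a barrier of 36.7 kcal/mol in electronic energy above the reactant at its lowest located minimum at B3LYP/6-31G(d)//B3LYP-D3(BJ)/def2-SVP in the gas phase. The last single point comes out at a barrier of 39.1 kcal/mol in electronic energy above the reactant at its lowest located minimum at ωB97X-D/def2-TZVP//B3LYP-D3(BJ)/def2-SVP in the gas phase.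

That leaves the two ends of the step, the reactant and the vinylketene, each relaxed at its own minimum. Set against each other, they come to a reaction energy of -3.5 kcal/mol in electronic energy between the separate, relaxed molecules of the two sides at B3LYP-D3(BJ)/def2-SVP in the gas phase. The first single point on these minima yields a reaction energy of -2.7 kcal/mol in electronic energy between the separate, relaxed molecules of the two sides at B3LYP/def2-SVP//B3LYP-D3(BJ)/def2-SVP in the gas phase. The second yields a reaction energy of -1.1 kcal/mol in electronic energy between the separate, relaxed molecules of the two sides at B3LYP/6-31G(d)//B3LYP-D3(BJ)/def2-SVP in the gas phase. The third yields a reaction energy of -0.1 kcal/mol in electronic energy between the separate, relaxed molecules of the two sides at ωB97X-D/def2-TZVP//B3LYP-D3(BJ)/def2-SVP in the gas phase.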